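The acetyl member is `CC(=O)[C:4](C)(C)[c:6]1[n:1][o:5][c:9](=O)[o:2]1>>CC(=O)[C:4](C)(C)[N:1]=[C:6]=[O:2].O=[C:9]=[O:5]`, and the 4-fluorophenyl member is `C[C:4](C)(c1ccc(F)cc1)[c:6]1[n:1][o:5][c:9](=O)[o:2]1>>C[C:4](C)(c1ccc(F)cc1)[N:1]=[C:6]=[O:2].O=[C:9]=[O:5]`.

The two reactions shown share their class: either one, taken from left to right as drawn, is a loss of carbon dioxide from a dioxazolone to an isocyanate (the Lossen type).

Both reactions share one core: a five-membered ring of C6, N1, O5, C9 and O2, with a carbonyl oxygen on C9, and a quaternary carbon, C4, that is bonded to C6 and bears two methyl groups. This ring compound is the whole left-hand side of each member. The right-hand side of each holds two molecules: an open-chain isocyanate, in which C4 carries the chain N1, C6, O2, and carbon dioxide, made up of C9, O5 and the carbonyl oxygen of the ring compound. The right-hand side has one new bond, C4-N1. Three bonds of the left-hand side are gone: C4-C6, N1-O5 and C9-O2. C6-O2 rises to a double bond, and O5-C9 rises to a double bond as well. The members differ in one group, the third substituent on C4. In the acetyl member this is an acetyl group, joined to C4 through its carbonyl carbon. In the 4-fluorophenyl member it is a 4-fluorophenyl group, joined to C4 through a ring carbon, with the fluorine at the opposite end of the benzene ring. On each side of both reactions the changed group sits on C4, an atom whose bonds change; the acetyl oxygen and the fluorine lie further off.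

In the solvent model no structure is relaxed again: reactants and products stand as optimised in the gas phase; neither the kind of energy nor the level changes: each number is an electronic reaction energy at B3LYP-D3(BJ)/def2-SVP; for both members the reaction energy is taken between the separate, relaxed molecules of the two sides, right-hand side less left-hand side; lower means more negative or less positive, and a lower member is named only where the two differ by more than 1.0 kcal/mol. The reaction energies in the gas phase are -42.0 kcal/mol (the acetyl member) and -41.7 kcal/mol (the 4-fluorophenyl member); with a difference of 0.3 kcal/mol no lower member is named. The acetyl member's reaction energy in a conductor-like polarizable continuum model of toluene amounts to -42.2 kcal/mol, the 4-fluorophenyl member's to -41.1 kcal/mol: a difference of 1.1 kcal/mol, and the acetyl member lies lower. The difference, the 4-fluorophenyl member's reaction energy less the acetyl member's, is what a formal exchange would cost or give: the 4-fluorophenyl member's reaction forwards together with the acetyl member's backwards. From the gas phase to the conductor-like model of toluene, -0.2 kcal/mol is the shift of the acetyl member's reaction energy and +0.6 kcal/mol that of the 4-fluorophenyl member's; the difference between the two changes by 0.8 kcal/mol, from +0.3 kcal/mol to +1.1 kcal/mol. From 190 reactions of this class 269 pairs were formed and counted: this change of medium shifts a reaction energy by 0.6 kcal/mol and the difference within a pair by 0.1 kcal/mol, median sizes; in eight pairs out of ten the difference changes by at most 0.3 kcal/mol; ranking is possible in the gas phase for 104 pairs: in the conductor-like model of toluene the ranking comes out the same in 100, opposite in none, too close to call in 4; this pair is one of the pairs counted for the class. On a further pair from this class, carry the difference in the gas phase over unchanged; eight times out of ten the difference in the conductor-like model of toluene lies within 0.3 kcal/mol of that; in 100 of the 104 ranked pairs the lower member stays the same; one reaction energy alone shifts by 0.6 kcal/mol in the median, at least double the 0.1 kcal/mol of a difference; the accuracy of the continuum model is not what these counts test. Carried over unchanged, this pair's difference would be off by 0.8 kcal/mol, outside the 0.3 kcal/mol allowed; no ranking can be given in the gas phase; in the conductor-like model of toluene the acetyl member is the lower.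

How often such an estimate holds was counted on some computed cases of the class; for further cases it may hold less often.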